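What sits on the reacting atoms? In the diene `[CH2:5]=[CH:4][C:3](=[CH2:8])Br`, bromine stands on C3, an inner carbon of the chain C8, C3, C4, C5, and both ends, C8 and C5, are methylene groups. In the alkene `[CH2:9]=[CH:6]C(N)=O`, the primary amide group stands on C6, and C9 is a methylene end.

Which bonds must change? C5-C9 forms and C8-C6 forms, so a six-membered carbon ring closes. C4-C3 rises to a double bond. C5-C4 drops to a single bond, C3-C8 drops to a single bond, and C9-C6 drops to a single bond. The product `NC(=O)[C@@H:6]1[CH2:9][CH2:5][CH:4]=[C:3](Br)[CH2:8]1` carries bromine on its ring double bond and the amide group on the saturated carbon C6. The reacting atoms form a ring of six atoms at the transition state, which is endo, with the diene s-cis.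

How high should the climb be? The forecaster reasoned that the amide carbonyl, conjugated with the reacting double bond, would make the alkene a willing partner. It thought that bromine would neither help nor hinder strongly, so a moderate barrier was expected. The forecaster argued that trading two pi bonds for two sigma bonds should release a good deal of energy.

An energy needs a convention: what follows is electronic energy at ωB97M-V/def2-TZVP on geometries from B3LYP-D3(BJ)/def2-SVP in the gas phase wherever nothing else is named, with each barrier counted from the separated molecules. For this saddle point the calculation finds a barrier in electronic energy above the separated molecules at ωB97M-V/def2-TZVP//B3LYP-D3(BJ)/def2-SVP in the gas phase that comes to 17.8 kcal/mol. On that height, the blind forecast of 19.0 kcal/mol for the barrier in electronic energy above the separated molecules at ωB97M-V/def2-TZVP//B3LYP-D3(BJ)/def2-SVP in the gas phase came out 1.2 kcal/mol too high, which counts as a hit. The product side closes the balance with a -48.4 kcal/mol reaction energy in electronic energy between the separate, relaxed molecules of the two sides at ωB97M-V/def2-TZVP//B3LYP-D3(BJ)/def2-SVP in the gas phase. The blind forecast of -41.0 kcal/mol for the reaction energy in electronic energy between the separate, relaxed molecules of the two sides at ωB97M-V/def2-TZVP//B3LYP-D3(BJ)/def2-SVP in the gas phase came out 7.4 kcal/mol too high.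

What does the kind of energy do to the same saddle point? With zero-point energy included there is a barrier in electronic energy with zero-point energy above the separated molecules at ωB97M-V/def2-TZVP//B3LYP-D3(BJ)/def2-SVP in the gas phase that comes to 19.6 kcal/mol. The next kind is enthalpy, with a barrier in enthalpy above the separated molecules at ωB97M-V/def2-TZVP//B3LYP-D3(BJ)/def2-SVP in the gas phase that comes to 18.7 kcal/mol. Then comes a barrier in free energy (harmonic, 1 atm) above the separated molecules at ωB97M-V/def2-TZVP//B3LYP-D3(BJ)/def2-SVP in the gas phase that comes to 33.0 kcal/mol.

How are the soft vibrations handled? In the treatment after Grimme, the entropy of each vibration lies between that of a harmonic oscillator and that of a free rotor, closer to the rotor the softer the vibration, while zero-point energy and enthalpy stay harmonic. Treated this way, the step has a barrier in free energy (low modes after Grimme, 1 atm) above the separated molecules at ωB97M-V/def2-TZVP//B3LYP-D3(BJ)/def2-SVP in the gas phase that comes to 33.6 kcal/mol. Changing the standard state leaves a barrier in free energy (low modes after Grimme, 1 M) above the separated molecules at ωB97M-V/def2-TZVP//B3LYP-D3(BJ)/def2-SVP in the gas phase that comes to 31.7 kcal/mol.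

From where is the count taken? The two partners can form a complex on the way to the saddle point, and that complex is a second starting point. Counted from it, the computed climb is a barrier in electronic energy above the complex of the two partners at ωB97M-V/def2-TZVP//B3LYP-D3(BJ)/def2-SVP in the gas phase that comes to 20.7 kcal/mol.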